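`N#Cc1ccc([S@:8](=O)[O:9][CH2:5][CH:1]=[CH2:6])cc1`

In the reactant, sulfur S8 carries a para-cyanophenyl ring, a terminal oxygen drawn double and the single-bonded oxygen O9, and O9 carries an allyl group through its methylene carbon C5: `N#Cc1ccc([S@:8](=O)[O:9][CH2:5][CH:1]=[CH2:6])cc1>>N#Cc1ccc([S@@:8](=O)([CH2:6][CH:1]=[CH2:5])=[O:9])cc1`. The step drawn here, read from left to right, is a [2,3] rearrangement of an allyl sulfinate to an allyl sulfone. C5 bears two hydrogens and is joined to the methine carbon C1, and C1 is double-bonded to C6, the terminal methylene carbon of the allyl group. The cyano group stands on the aromatic ring opposite the sulfur, away from the reacting atoms. At the saddle point the reacting atoms form a ring of five atoms: S8, O9, C5, C1 and C6. Across the step the C5-O9 bond breaks and the C6-S8 bond forms. C6-C1 drops to a single bond, C1-C5 rises to a double bond, and O9-S8 rises to a double bond. In the product S8 bears two doubly bonded oxygens and the methylene carbon C6, and C5 is the new terminal alkene carbon. Counted from the reactant at its lowest located minimum: electronic energies, gas phase, geometries from B3LYP-D3(BJ)/def2-SVP throughout. This step's barrier reads 36.0 kcal/mol at B3LYP-D3(BJ)/def2-SVP and 29.2 kcal/mol at B3LYP-D3(BJ)/def2-TZVP, a move by -6.8 kcal/mol. That move has a median of -7.2 kcal/mol in its class (38 steps computed alike) and runs from -7.8 kcal/mol to -6.3 kcal/mol in eight of ten: this step lies inside that span. Take the barrier at B3LYP-D3(BJ)/def2-SVP of a next step computed alike and add the median of its class; the barrier at B3LYP-D3(BJ)/def2-TZVP should lie within 0.9 kcal/mol of that: it held in eight of ten or more of these steps. 6.8 kcal/mol is this step's miss with nothing added, 0.4 kcal/mol its miss with the median added (36.0 kcal/mol gives 28.8 kcal/mol, against 29.2 kcal/mol at B3LYP-D3(BJ)/def2-TZVP); the second is within the allowance. This step is one of the 38 steps counted.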